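Which bonds have to be made and broken in `[N-:7]=[N+:6]=[O:4].Clc1ccccc1C[C:5]#[CH:1]>>Clc1ccccc1C[c:5]1[o:4][n:6][n:7][cH:1]1`, going by the labels O4, C5, N7 and C1?

As drawn, from left to right, this step is a 1,3-dipolar cycloaddition of nitrous oxide to an alkyne.

Two bonds form, O4-C5 and N7-C1. Neither molecule sheds an atom, and no two bonded atoms end up apart. O4-N6, a double bond on the left, drops to a single bond in the product. C5-C1 is a triple bond in the alkyne and a ring bond in the product.

What are the two molecules on the left? `[N-:7]=[N+:6]=[O:4]` is nitrous oxide, a chain of three atoms running N7, N6, O4, with a formal minus charge on N7 and a formal plus charge on N6. `[CH:1]#[C:5]Cc1ccccc1Cl` is an alkyne with a hydrogen on its end carbon, C1. Its other alkyne carbon, C5, carries a methylene group, and that methylene joins a benzene ring with chlorine on the neighbouring ring carbon.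

What stands on the right? `Clc1ccccc1C[c:5]1[cH:1][n:7][n:6][o:4]1` is a single molecule with a new five-membered ring, linked O4, N6, N7, C1, C5 and back to O4. The ring holds one oxygen, two nitrogens and two carbons, and it has no formal charges. Oxygen is bonded to the carbon with the methylene group, and nitrogen to the carbon with the hydrogen.

Electronic energies in the gas phase are used throughout; a reaction energy is the difference between the separate, relaxed molecules of the two sides; the geometries come from B3LYP-D3(BJ)/def2-SVP and stay the same at both levels.

For this step the calculation gives a reaction energy of -43.2 kcal/mol at M06-2X/def2-TZVP and of -46.8 kcal/mol at ωB97M-V/def2-TZVP, a shift of -3.6 kcal/mol.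

Among the 56 steps counted for this class, the shift has its median at -3.4 kcal/mol; -3.9 kcal/mol to -3.1 kcal/mol holds eight of ten; among those counted, this step lies inside that span.

As to a further step of the class, take 3.4 kcal/mol off the value at M06-2X/def2-TZVP, and the result estimates its reaction energy at ωB97M-V/def2-TZVP, give or take 0.5 kcal/mol (how far the span above reaches from its median); that margin is on the change of level alone.

Applied to this step, the rule turns -43.2 kcal/mol into -46.6 kcal/mol (less 3.4 kcal/mol), where ωB97M-V/def2-TZVP gives -46.8 kcal/mol, 0.2 kcal/mol away, inside the margin.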